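`c1(ccc(c(N(C(c2cc(c(OCc3ccccc3)cc2)OC)=O)C[CH:3]=[CH2:5])[c:2]1)-n1cncn1)OC(F)(F)F`

What happens at the radical carbon C2 in this molecule, and how high is the barrier?

Look at the groups around C2 in the drawing: `c1(ccc(c(N(C(c2cc(c(OCc3ccccc3)cc2)OC)=O)C[CH:3]=[CH2:5])[c:2]1)-n1cncn1)OC(F)(F)F>>c1c(COc2ccc(C(=O)N3C[C@@H:3]([CH2:5])[c:2]4c(OC(F)(F)F)ccc(-n5ncnc5)c43)cc2OC)cccc1`. C2 is the ring carbon with the unpaired electron. One neighbour of C2 carries the trifluoromethoxy group, and the other carries the amide nitrogen. That nitrogen also bears the allyl chain, in which C3 is the inner alkene carbon and C5 the terminal methylene.

The step is an attack of an aryl radical on an allyl group that closes a five-membered ring.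

The new bond C3-C2 forms, and C5-C3 becomes single. In the product the unpaired electron sits on C5.

Now, what could one say from the structures alone? The forecaster reasoned that the aryl radical would be very reactive, because its unpaired electron sat in an in-plane orbital with much s character. It reasoned that the tether would exact some cost, since the short link through the nitrogen had to bring the alkene over that orbital. The trifluoromethoxy group was expected to help the attack slightly and to hinder it slightly, and the forecaster judged that these effects would cancel. The forecaster expected the tether to pull C3 and C2 together, so the forming bond should be slightly shorter than in an addition with no tether.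

Take the alkene in the reactant, where the calculation gives C5-C3 at 1.33 Å at the start of the path. The transition state shows C3-C2 of length 2.33 Å at the saddle point and a C5-C3 distance of 1.34 Å in the transition state. The guess of 2.30 Å for C3-C2 ended up 0.03 Å too short. The product has C3-C2 at 1.53 Å at the end of the path and a C5-C3 distance of 1.48 Å in the path's last minimum.

Next, the energies: barriers start from the minimum on the reactant side, in gas-phase electronic energy. Both energies and geometries rest on the neural network potential OrbMol v2.

For this closure the calculation arrives at a barrier of 1.5 kcal/mol. The blind forecast of 6.5 kcal/mol for the barrier came out 5.0 kcal/mol too high. On the product side stands a reaction energy that comes to -33.8 kcal/mol from the first minimum to the last. The path started from a single initial conformer. The potential was built to copy ωB97M-V/def2-TZVPD.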